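`C[C:9](=O)[O:8]/[CH:6]=[CH:1]\[C:3](c1c(F)c(F)c(F)c(F)c1F)=[O:7]>>C[C:9](=O)[O:7]/[C:3](c1c(F)c(F)c(F)c(F)c1F)=[CH:1]\[CH:6]=[O:8]`

`C[C:9](=O)[O:8]/[CH:6]=[CH:1]\[C:3](c1ccccn1)=[O:7]>>C[C:9](=O)[O:7]/[C:3](c1ccccn1)=[CH:1]\[CH:6]=[O:8]`

Each of the two reactions drawn here, read from left to right, is a 1,5-shift of an acyl group between the two oxygens of an enol ester of a 1,3-dicarbonyl compound.

Same in both reactions: the acetyl group on O8, with C9 as its carbonyl carbon, and the chain of atoms O8, C6, C1, C3, O7. Each reactant is an enol ester: O8 sits on C6, C6 is double-bonded to C1, and C1 is joined to the ketone carbon C3, which carries O7 as its carbonyl oxygen. C6 and C1 each carry one hydrogen. In both the pentafluorophenyl member and the 2-pyridyl member, O7-C9 forms and O8-C9 breaks. The acetyl group stays whole and changes oxygen. Along the chain, C3-C1 rises to a double bond, C6-O8 rises to a double bond, O7-C3 drops to a single bond and C1-C6 drops to a single bond.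

The one change from member to member is the group on C3. In the pentafluorophenyl member it is a benzene ring with five fluorines; in the 2-pyridyl member it is a pyridine ring joined through the carbon next to its nitrogen. C3 is an end of neither O7-C9 nor O8-C9. It is bonded to O7, the atom that gains C9, and it is itself an end of O7-C3 and C3-C1. Each product is again an enol ester, now with the acetyl group on O7 and O7 on C3, which is double-bonded to C1 and still carries the ring. C6 has become an aldehyde carbon with O8 as its oxygen.

A gap is called only where it is larger than 1.0 kcal/mol; a barrier means, for both members, the height above the reactant at its lowest located minimum; the energies at both levels rest on the geometries optimised at B3LYP-D3(BJ)/def2-SVP; the kind of energy and the medium stay the same throughout: electronic energy, in the gas phase.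

The barriers at M06-2X/def2-TZVP are 20.8 kcal/mol for the pentafluorophenyl member and 19.5 kcal/mol for the 2-pyridyl member: the 2-pyridyl member has the lower barrier, by 1.3 kcal/mol.

At ωB97M-V/def2-TZVP the barrier is 18.8 kcal/mol for the pentafluorophenyl member and 17.4 kcal/mol for the 2-pyridyl member: the two lie 1.4 kcal/mol apart, and the 2-pyridyl member has the lower barrier.

Set against M06-2X/def2-TZVP, ωB97M-V/def2-TZVP moves the pentafluorophenyl member's barrier by -2.0 kcal/mol and the 2-pyridyl member's by -2.1 kcal/mol; the gap between the two, counted as the 2-pyridyl member's barrier less the pentafluorophenyl member's, changes from -1.3 kcal/mol to -1.4 kcal/mol, by 0.1 kcal/mol.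

Among 311 counted pairs that 235 reactions of the class form, a gap moves by 0.2 kcal/mol in the median where a barrier moves by 2.3 kcal/mol (sizes alone), and by 0.4 kcal/mol or less in eight pairs of ten; among the 170 pairs with a called gap at M06-2X/def2-TZVP the order is the same at ωB97M-V/def2-TZVP for 158, the other way round for none and too close to call for 12; this pair is among those counted.

For a further pair of this class, the gap at M06-2X/def2-TZVP stands for the gap at ωB97M-V/def2-TZVP, give or take 0.4 kcal/mol in eight cases of ten; a barrier by itself moves by 2.3 kcal/mol in the median, at least twice as far as a gap (0.2 kcal/mol); these numbers leave aside how near either level comes to the truth.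

This pair's own move of the gap, 0.1 kcal/mol, lies within the 0.4 kcal/mol that covers eight cases of ten; the 2-pyridyl member has the lower barrier at M06-2X/def2-TZVP and at ωB97M-V/def2-TZVP alike: the order holds.

How often such an estimate holds was counted on some computed cases of the class; for further cases it may hold less often.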